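`COc1cc[n:3]cc1.C=CC[CH2:6][Br:9]`

I start with what is drawn. On one side I see a six-membered ring with one nitrogen, and a methoxy group stands on the carbon across from that nitrogen. The ring nitrogen is N3, and it carries no charge. On the other side I see C6, a methylene that bears Br9 and a short chain ending in a carbon-carbon double bond. I write the whole thing down: `COc1cc[n:3]cc1.C=CC[CH2:6][Br:9]>>C=CC[CH2:6][n+:3]1ccc(OC)cc1.[Br-:9]`. I read the right side next. N3 now bears a formal plus charge, C6 sits on N3, and Br9 stands alone as bromide. So two bonds change: N3-C6 forms and C6-Br9 breaks.

As drawn, from left to right, this step is a Menshutkin-type alkylation of an azine at nitrogen by an alkyl halide.

Now I set down what a forecaster made of these structures. The forecaster reasoned that N3-C6 would form as C6-Br9 lengthened, through one transition state with no intermediate. The forecaster argued that the medium would ease the developing ions, so the path should run downhill overall and the transition state should come before the midpoint. The forecaster expected C6-Br9 to run ahead of N3-C6, because the neutral N3 would have to come close before bond order built and Br9 would leave readily. The forecaster thought the methoxy group would make N3 a better nucleophile and would take a little off the barrier.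

Now I turn to the calculation. Energies are given in electronic energy at B3LYP-D3(BJ)/ma-def2-SVP (with p functions on hydrogen) in a conductor-like polarizable continuum model of acetonitrile, unless something else is named, and a barrier is counted from the complex of the two partners; the geometries were optimised in that medium too. Bond orders are Wiberg bond orders in the IAO basis.

The blind forecast that the path would run in one stage holds: the path has a single stage.

I fix my eye on N3, C6 and Br9: at 3% of the stretch of the path in which the bonds change the electronic energy at B3LYP-D3(BJ)/ma-def2-SVP (with p functions on hydrogen) in a conductor-like polarizable continuum model of acetonitrile is 8.6 kcal/mol above the complex of the two partners, with N3-C6 at 2.62 Å (bond order 0.04), C6-Br9 at 2.08 Å (0.88).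

Where does the transition state lie? The transition state lies at 40% of the stretch of the path in which the bonds change. The blind forecast that the transition state would be early holds: judged by how far the bond changes have come, the transition state is early.

How high is that saddle? The calculation gives a barrier of 15.2 kcal/mol in electronic energy above the complex of the two partners at B3LYP-D3(BJ)/ma-def2-SVP (with p functions on hydrogen) in a conductor-like polarizable continuum model of acetonitrile. Right beside it I put a barrier of 19.5 kcal/mol in electronic energy above the complex of the two partners at ωB97M-V/def2-TZVP//B3LYP-D3(BJ)/ma-def2-SVP (with p functions on hydrogen) in a conductor-like polarizable continuum model of acetonitrile. On the height, the blind forecast of 19.0 kcal/mol for the barrier in electronic energy above the complex of the two partners at B3LYP-D3(BJ)/ma-def2-SVP (with p functions on hydrogen) in a conductor-like polarizable continuum model of acetonitrile came out 3.8 kcal/mol too high.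

As to the sequence, the blind forecast that C6-Br9 would change before N3-C6 along the path has the numbers leaning for it: the bond orders put C6-Br9 ahead, though the lead is not wide enough on every measure for a firm call.

I go back to N3-C6 and C6-Br9 on the far side of the saddle: at 75% of the stretch of the path in which the bonds change the electronic energy at B3LYP-D3(BJ)/ma-def2-SVP (with p functions on hydrogen) in a conductor-like polarizable continuum model of acetonitrile is 3.5 kcal/mol above the complex of the two partners, with N3-C6 at 1.87 Å (bond order 0.68), C6-Br9 at 2.79 Å (0.12).

At 75% of that stretch the path is not yet at its end: the energy there lies 30.9 kcal/mol above the minimum at the product end of the path. For the whole path I note a -27.4 kcal/mol reaction energy in electronic energy between the minima at the two ends of the path at B3LYP-D3(BJ)/ma-def2-SVP (with p functions on hydrogen) in a conductor-like polarizable continuum model of acetonitrile.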